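`C[c:8]1[cH:5][cH:9]c(=O)o[cH:1]1.C[C:6]#[C:2]C>>C[C:8]1=[CH:5][C@H:9]2C(=O)O[C@@H:1]1[C:2](C)=[C:6]2C`

`O=c1o[cH:1][c:8](C(F)(F)F)[cH:5][cH:9]1.C[C:6]#[C:2]C>>C[C:6]1=[C:2](C)[C@@H:1]2OC(=O)[C@H:9]1[CH:5]=[C:8]2C(F)(F)F`

Read from left to right, both reactions drawn here are of one class: each is a Diels-Alder reaction of a 2-pyrone with an alkyne.

The single change sits on C8: the methyl member carries a methyl group there, and the trifluoromethyl member carries a trifluoromethyl group. Everything else in the two drawings is the same, atom for atom. Each starting pair consists of a pyrone, a six-membered cyclic ester, and an alkyne with a methyl group on each end of its triple bond. In the pyrone, the ring carbons C1, C8, C5 and C9 make up the diene, with C1 bonded to the ring oxygen and C9 bonded to the carbonyl carbon. In both reactions C9-C6 forms and C1-C2 forms, so the alkyne carbons C6 and C2 span the two ends of the diene. No bond breaks. C5-C8 rises to a double bond, C9-C5 drops to a single bond and C8-C1 drops to a single bond, while C6-C2, triple in the alkyne, is a double bond in the product. The changed group stands on C8, which takes no new bond itself; C8 is directly bonded to C1, a carbon that does. The products are bicyclic lactones with C1 and C9 as bridgeheads, linked by three bridges: the ester unit, C8 and C5 with their double bond, and C2 and C6 with theirs, each still bearing its methyl group. The changed group stays on C8, now a carbon of a ring double bond.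

No lower barrier is named where the two lie within 1.0 kcal/mol; a barrier means, for both members, the height above the separated molecules; the level and the medium stay the same throughout: B3LYP-D3(BJ)/def2-SVP, in the gas phase; one set of geometries, from B3LYP-D3(BJ)/def2-SVP, serves both kinds of energy, and the harmonic frequencies come from there too; a free energy here means 298.15 K and an ideal gas at 1 atm for every molecule; two freely moving molecules have become one body at the saddle point, which trades translation and rotation for vibration, and the free energy counts this trade where the electronic energy does not.

For the methyl member the barrier in electronic energy is 21.2 kcal/mol, for the trifluoromethyl member it is 18.6 kcal/mol; the gap is 2.6 kcal/mol, and the lower barrier is the trifluoromethyl member's.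

In free energy one finds a barrier of 34.3 kcal/mol for the methyl member and of 32.6 kcal/mol for the trifluoromethyl member: the two lie 1.7 kcal/mol apart, and the trifluoromethyl member has the lower barrier.

Between electronic energy and free energy the two barriers move by +13.1 kcal/mol (the methyl member) and +14.0 kcal/mol (the trifluoromethyl member); taken as the trifluoromethyl member's barrier less the methyl member's, the gap is -2.6 kcal/mol in electronic energy and -1.7 kcal/mol in free energy, a move of 0.9 kcal/mol.

With 533 pairs of 315 reactions of this class counted, by size, the median move is 13.3 kcal/mol for a barrier and 0.6 kcal/mol for a gap, and eight gaps of ten move by 1.9 kcal/mol or less; 344 of the pairs have a gap that is called in electronic energy: in free energy the order is kept in 265 of these, turned round in 4 and too close to call in 75; this pair is among those counted.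

Where a further pair of the class comes in, the estimate of the gap in free energy is the gap in electronic energy, to within 1.9 kcal/mol in eight cases of ten; against a gap's 0.6 kcal/mol, a barrier's own median move is 13.3 kcal/mol: twice as much or more; how true the harmonic treatment is lies outside these numbers.

The gap of this pair moves by 0.9 kcal/mol, which lies within the 1.9 kcal/mol of eight in ten; the order of the two holds, with the trifluoromethyl member the lower in electronic energy as in free energy.

How often such an estimate holds was counted on some computed cases of the class; for further cases it may hold less often.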